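Two bonds have to be made in `[CH:2]#[N+:8][CH2-:7].CC[C:1](C(=O)OC)=[CH2:4]>>CC[C@@:1]1(C(=O)OC)[CH:2]=[N:8][CH2:7][CH2:4]1`, C2-C1 and C7-C4, and nothing has to be broken outright: each bond of the two reactants remains in the product, at its drawn order or a reduced one. As drawn, from left to right, this step is a 1,3-dipolar cycloaddition of a nitrile ylide to an alkene. The ylide is `[CH:2]#[N+:8][CH2-:7]`, a chain of three heavy atoms. C2 carries one hydrogen and is joined by a triple bond to N8, which bears the formal positive charge; N8 is joined by a single bond to C7, a methylene carbon with the formal negative charge. The alkene is `CC[C:1](C(=O)OC)=[CH2:4]`. Its C1 carries two substituents, an ethyl group and a methyl ester group, and bears no hydrogen, whereas C4 is a terminal methylene carbon with two hydrogens. The two ends of the ylide, C2 and C7, are the atoms that bond to the alkene. The pairing as drawn joins C2, the carbon with one hydrogen, to the substituted carbon C1, and C7 to the methylene end C4. In the alkene, C1-C4 drops to a single bond. In the ylide, the triple bond at C2 becomes a double bond to N8, and the formal charges on N8 and C7 are gone from the drawing. The product `CC[C@@:1]1(C(=O)OC)[CH:2]=[N:8][CH2:7][CH2:4]1` is a neutral five-membered ring of C1, C2, N8, C7 and C4. C1 is now a quaternary stereocentre, drawn with one defined configuration, and bears the ethyl and ester groups within the ring; C2 keeps its hydrogen and is an imine carbon; C7 and C4 are adjacent methylene carbons of the ring. On geometries from B3LYP-D3(BJ)/def2-SVP throughout: electronic energies in the gas phase, with barriers from the complex of the two partners. The two molecules first bind to a complex that lies 6.2 kcal/mol below them at B3LYP-D3(BJ)/def2-SVP; from the separated molecules the saddle point stands at 0.6 kcal/mol: the barriers here count from the complex, where the climb starts. One caution: in a basis of this size each partner borrows the other's basis functions once the two are close, which lowers the complex and the transition state by a few kcal/mol against the separated molecules (basis-set superposition). Between B3LYP-D3(BJ)/def2-SVP and B3LYP-D3(BJ)/def2-TZVP this step's barrier moves by -0.1 kcal/mol: from 6.8 kcal/mol to 6.7 kcal/mol. Among the 193 steps of its class computed alike the median move is +0.3 kcal/mol; between -0.3 kcal/mol and +0.7 kcal/mol lie eight of ten: this step lies inside that span. A small median move, +0.3 kcal/mol: what counts on a next step of this class computed alike is the allowance, 0.6 kcal/mol around the barrier at B3LYP-D3(BJ)/def2-SVP with the median added: it held in eight of ten or more of these steps. On this step itself 6.8 kcal/mol with the median added gives 7.1 kcal/mol, 0.4 kcal/mol from the 6.7 kcal/mol at B3LYP-D3(BJ)/def2-TZVP: within that allowance; taken as it is, the barrier at B3LYP-D3(BJ)/def2-SVP misses that at B3LYP-D3(BJ)/def2-TZVP by 0.1 kcal/mol; this step is itself among the 193 steps counted.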